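`Cl[C:8]#[N+:1][O-:3].O=C/[CH:5]=[CH:7]/c1ccco1`

Student: Which atoms react when this chlorinated nitrile oxide meets the furan-bearing aldehyde, and what barrier does the step have?

Tutor: The ring of reacting atoms at the saddle point has five members, C8, N1, O3, C5 and C7, and all five stand labelled in the reaction as drawn: `Cl[C:8]#[N+:1][O-:3].O=C/[CH:5]=[CH:7]/c1ccco1>>O=C[C@H:5]1[O:3][N:1]=[C:8](Cl)[C@@H:7]1c1ccco1`.

As drawn, from left to right, this step is a 1,3-dipolar cycloaddition of a nitrile oxide to an alkene.

Take the nitrile oxide. It is a short unbranched chain: a chlorine atom on C8, C8 joined by a triple bond to N1, and N1 joined by a single bond to O3. N1 carries a formal positive charge and O3 a formal negative charge, so the molecule is neutral overall.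

The second molecule is an aldehyde with a carbon-carbon double bond between C5 and C7. C5 carries the formyl group and one hydrogen. C7 carries a furan ring and one hydrogen, and the formyl group and the furan ring are drawn trans across the double bond. The furan ring is attached through the carbon next to its oxygen.

Two bonds form. C8-C7 joins the chlorine-bearing carbon of the nitrile oxide to the alkene carbon that bears the furan ring. O3-C5 joins the oxygen of the nitrile oxide to the alkene carbon that bears the formyl group. C7-C5 drops to a single bond, and C8-N1 drops to a double bond. O3-N1 is drawn single on both sides.

The product has one new five-membered ring of one oxygen, one nitrogen and three carbons, and it carries no formal charges; C8 bears the chlorine, C5 the formyl group and C7 the furan ring, and C5 and C7 are drawn as stereocentres.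

Counted from the separated molecules; in this class two molecules meet at the saddle point; all at B3LYP-D3(BJ)/def2-SVP in the gas phase, the geometries and harmonic frequencies too. Vibrations keep half a quantum each even at absolute zero: the zero-point energy; its change on the way to the saddle point goes into the barrier. In electronic energy 4.2 kcal/mol, with zero-point energy 5.0 kcal/mol: this reaction's correction comes to +0.8 kcal/mol. 1,460 reactions counted for the class: a median correction of +0.8 kcal/mol, four in five between +0.2 kcal/mol and +1.2 kcal/mol. Adding 0.8 kcal/mol to the electronic barrier of each of these reactions gave the one with zero-point energy to within 0.6 kcal/mol in at least four cases in five: the margin to keep. 4.2 kcal/mol plus 0.8 kcal/mol makes 5.0 kcal/mol; computed: 5.0 kcal/mol; the gap, 0.0 kcal/mol, lies inside the margin.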